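Student: What happens, bond by bond, in `CC(C)/[CH:3]=[S+:6]/[O-:1].COCC[C:2]#[CH:8]>>COCC[C:2]1=[CH:8][O:1][S:6][C@@H:3]1C(C)C`?

Tutor: Start with the bonds. C3-C2 and O1-C8 have to form, and no drawn bond breaks. C3-S6 drops to a single bond. C2-C8 is drawn triple on the left and double on the right. The step drawn here, read from left to right, is a 1,3-dipolar cycloaddition of a sulfine (a thiocarbonyl oxide) to an alkyne. This sulfine has two forms, and this step starts from the one with the larger group on carbon across from the oxygen; its barrier and reaction energy count from that form alone.

To keep the two molecules apart: partner A is `CC(C)/[CH:3]=[S+:6]/[O-:1]`, which bears O1, C3 and S6, and partner B is `[CH:8]#[C:2]CCOC`, which bears C2 and C8. C3 carries an isopropyl group and one hydrogen, C2 carries the methoxyethyl chain, and C8 carries one hydrogen. The product, `COCC[C:2]1=[CH:8][O:1][S:6][C@@H:3]1C(C)C`, is a five-membered ring running through C3, S6, O1, C8 and C2.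

Two questions are open. Do C3-C2 and O1-C8 close in one motion, or does one of them run ahead? And where between reactants and product does the saddle point lie?

By bond order is meant the Wiberg bond order in the IAO basis, by charge the IAO charge, at B3LYP-D3(BJ)/def2-SVP. The optimised structure has 2.27 Å for C3-C2 and 2.10 Å for O1-C8 at the transition state. The finished ring has a C3-C2 distance of 1.52 Å at the product end of the path and an O1-C8 distance of 1.36 Å. In bond order, the bond order of C3-C2 at the transition state, 0.33, and that of O1-C8, 0.32, are about the same. At the transition state, C3-C2 and O1-C8 are about equally far along, and along the path C3-C2 and O1-C8 change together. The two forming bonds have made 31% of their change in bond order on average at the transition state, and the saddle point is early. The alkyne carbons and the sulfine's carbon-sulfur bond show a bond order of 2.47 for C2-C8 at the transition state and a bond order of 1.35 for C3-S6.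

Which partner gives the electrons? The frontier orbitals offer a first look: the gap from the HOMO of partner A to the LUMO of partner B at B3LYP-D3(BJ)/def2-SVP, 7.5 eV, is larger than the gap from the HOMO of partner B to the LUMO of partner A at B3LYP-D3(BJ)/def2-SVP, 4.9 eV. In the calculation, partner B has given up 0.03 e of charge at the transition state.

How high is the climb? Unless something else is named, barriers are counted from the separated molecules and given in electronic energy, in the gas phase, at ωB97M-V/def2-TZVP//B3LYP-D3(BJ)/def2-SVP. The calculation gives a 25.4 kcal/mol barrier in electronic energy above the separated molecules at ωB97M-V/def2-TZVP//B3LYP-D3(BJ)/def2-SVP in the gas phase.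

What does it cost to bend each partner into shape, and what comes back once they interact? The electronic distortion energy of partner A at B3LYP-D3(BJ)/def2-SVP in the gas phase, 12.6 kcal/mol, and that of partner B, 12.0 kcal/mol, are about the same. The 12.6 kcal/mol of electronic energy to distort partner A, the 12.0 kcal/mol of electronic energy to distort partner B and the electronic interaction energy of -10.5 kcal/mol between them add up to the barrier of 14.1 kcal/mol in electronic energy above the separated molecules at B3LYP-D3(BJ)/def2-SVP in the gas phase.

Where does the step end? The path arrives at a reaction energy that comes to -52.6 kcal/mol in electronic energy between the separate, relaxed molecules of the two sides at ωB97M-V/def2-TZVP//B3LYP-D3(BJ)/def2-SVP in the gas phase.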